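What exactly is "the barrier" of this step, `N#C[C:6](=[CH2:8])[CH-:1][N+:3]#[C:5]c1ccc(Cl)cc1>>N#C[C:6]1=[CH:1][N:3]=[C:5](c2ccc(Cl)cc2)[CH2:8]1`?

Begin with the bonds. C5-C8 forms, and it is the one new bond; no bond is drawn as breaking. C1-C6 rises to a double bond, C6-C8 drops to a single bond, and C5-N3 drops to a double bond. The reactant carries a plus charge on N3 and a minus charge on C1, while the product is drawn neutral. The cyano group stays on C6 and the chlorophenyl group stays on C5. The product holds a five-membered ring.

The step drawn here, read from left to right, is a 1,5-electrocyclisation of a C-vinyl nitrile ylide.

That leaves three questions for us. How high is the climb to the saddle point? From which point is it counted? And how far does the number move when the method or the surroundings change?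

Let us fix a convention: here the level is ωB97M-V/def2-TZVP//B3LYP-D3(BJ)/def2-SVP in the gas phase, energies are told in electronic energy and a barrier is measured from the reactant at its lowest located minimum, save where something else is named. With that convention, the climb comes out as a barrier of 8.3 kcal/mol at ωB97M-V/def2-TZVP//B3LYP-D3(BJ)/def2-SVP in the gas phase, in electronic energy, above the reactant at its lowest located minimum.

Now the starting point. The minimum at the reactant end of the path is a zero of its own, and counting from there gives a barrier of 8.6 kcal/mol at ωB97M-V/def2-TZVP//B3LYP-D3(BJ)/def2-SVP in the gas phase, in electronic energy, above the minimum at the reactant end of the path.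

Next, the method. What does each level give? Level after level on the same structures (the saddle point and the minima on both sides, from B3LYP-D3(BJ)/def2-SVP), the barrier in electronic energy above the reactant at its lowest located minimum in the gas phase reads 11.2 kcal/mol at B3LYP-D3(BJ)/def2-SVP, 9.9 kcal/mol at B3LYP-D3(BJ)/6-31G(d), 10.5 kcal/mol at PBE0-D3(BJ)/def2-SVP, 10.7 kcal/mol at ωB97X-D/def2-SVP and 8.3 kcal/mol at ωB97M-V/def2-TZVP.

Three of these can also be set against the level that made the geometries. With B3LYP-D3(BJ)/def2-SVP as the reference, B3LYP-D3(BJ)/6-31G(d)//B3LYP-D3(BJ)/def2-SVP gives a barrier, counted from the reactant at its lowest located minimum, that is 1.3 kcal/mol lower, in electronic energy in the gas phase. Next, with B3LYP-D3(BJ)/def2-SVP as the reference, PBE0-D3(BJ)/def2-SVP//B3LYP-D3(BJ)/def2-SVP moves the barrier, counted from the reactant at its lowest located minimum, by no more than 0.7 kcal/mol, in electronic energy in the gas phase: the two values count as about the same. For the third, with B3LYP-D3(BJ)/def2-SVP as the reference, ωB97X-D/def2-SVP//B3LYP-D3(BJ)/def2-SVP moves the barrier, counted from the reactant at its lowest located minimum, by no more than 0.5 kcal/mol, in electronic energy in the gas phase: the two values count as about the same.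

Last come the surroundings. Does a continuum around the molecule move the climb? Four treatments were tried, and the opening two share a solvent. At B3LYP-D3(BJ)/def2-SVP, in electronic energy, a conductor-like polarizable continuum model of acetonitrile in place of the gas phase moves the barrier, counted from the reactant at its lowest located minimum, by 0.4 kcal/mol: the two values count as about the same. Likewise, at B3LYP-D3(BJ)/def2-SVP, in electronic energy, the SMD (solvation model based on density) continuum model of acetonitrile in place of the gas phase moves the barrier, counted from the reactant at its lowest located minimum, by 0.3 kcal/mol: the two values count as about the same. The other solvent comes next, and at B3LYP-D3(BJ)/def2-SVP, in electronic energy, a conductor-like polarizable continuum model of toluene in place of the gas phase moves the barrier, counted from the reactant at its lowest located minimum, by 0.3 kcal/mol: the two values count as about the same. Its second model completes the four: at B3LYP-D3(BJ)/def2-SVP, in electronic energy, the SMD (solvation model based on density) continuum model of toluene in place of the gas phase moves the barrier, counted from the reactant at its lowest located minimum, by 0.1 kcal/mol: the two values count as about the same.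

Where does the step lead? The ring closure has a -53.3 kcal/mol reaction energy at ωB97M-V/def2-TZVP//B3LYP-D3(BJ)/def2-SVP in the gas phase, in electronic energy, between the minima at the two ends of the path. The path also shows a -46.3 kcal/mol reaction energy at B3LYP-D3(BJ)/def2-SVP in the gas phase, in electronic energy, between the minima at the two ends of the path.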